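Which bonds have to be made and broken? In `C1CC1[N+:7](=[CH2:2])[O-:6].FC(F)C[C:5]#[CH:3]>>FC(F)C[C:5]1=[CH:3][O:6][N:7](C2CC2)[CH2:2]1`, C2-C5 and O6-C3 are new on the product side, and the drawing breaks no bond outright.

The step drawn here, read from left to right, is a 1,3-dipolar cycloaddition of a nitrone to an alkyne.

What does the nitrone bring? In `[CH2:2]=[N+:7]([O-:6])C1CC1`, C2 is a methylene end, double-bonded to N7. N7 carries the positive charge and a cyclopropyl group, and O6, singly bonded to N7, carries the negative charge.

What does the alkyne bring? In `[CH:3]#[C:5]CC(F)F`, C3 is the terminal carbon and bears one hydrogen. C5, triply bonded to C3, bears a methylene group that carries a difluoromethyl group.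

Which end meets which? C2-C5 joins the methylene end of the nitrone to the alkyne carbon with the side chain. O6-C3 joins the oxygen to the alkyne carbon with the hydrogen.

What stands on the product side? The single product, `FC(F)C[C:5]1=[CH:3][O:6][N:7](C2CC2)[CH2:2]1`, has a ring of five atoms, running O6, N7, C2, C5, C3 and back to O6, and it has no formal charges. C2-N7 drops to a single bond. C5-C3, triple in the alkyne, is a double bond in the ring.

Electronic energies in the gas phase are used throughout; both levels are run on one set of geometries, from B3LYP-D3(BJ)/def2-SVP; a reaction energy is the difference between the separate, relaxed molecules of the two sides.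

For this step the calculation gives a reaction energy of -45.4 kcal/mol at B3LYP/def2-SVP and of -51.1 kcal/mol at B3LYP-D3(BJ)/def2-SVP, a shift of -5.7 kcal/mol.

Over 416 counted steps of this class, shifts run from -8.7 kcal/mol to -5.4 kcal/mol in eight cases of ten, with a median of -6.9 kcal/mol; this step, one of those counted, lies inside that span.

For a further step in this class, take 6.9 kcal/mol off the value at B3LYP/def2-SVP, and the result estimates its reaction energy at B3LYP-D3(BJ)/def2-SVP; the margin is 1.8 kcal/mol (how far the span above reaches from its median); that margin is on the change of level alone.

This step by the rule: -45.4 kcal/mol less 6.9 kcal/mol comes to -52.3 kcal/mol, where B3LYP-D3(BJ)/def2-SVP gives -51.1 kcal/mol; the difference, 1.2 kcal/mol, is inside the margin.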